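`C=[C:8](C)[CH:2](O)[CH:5](C)[NH2:4]`

The step has to make C8-N4, a new bond, while C2-C8 breaks and C5-N4 breaks. In the reactant `C=[C:8](C)[CH:2](O)[CH:5](C)[NH2:4]` the carbinol carbon C2 carries the hydroxyl group and is joined on one side to C8, the substituted carbon of the isopropenyl group, and on the other side to C5, which bears a methyl group and the amino nitrogen N4. The chain C8, C2, C5, N4 is thus unbroken in the drawn structure, and N4 stands three bonds away from C8. When the amino group passes to C8 and the two old bonds are given up, the molecule falls into two fragments: the enol `C/[CH:5]=[CH:2]/O`, in which C2-C5 rises to a double bond, and the enamine `C=[C:8](C)[NH2:4]`, which keeps the terminal double bond and the methyl group of the isopropenyl unit. At the saddle point the reacting atoms C8, C2, C5 and N4 form a ring of four atoms. The saddle point and the minima on both sides of it were optimised at B3LYP-D3(BJ)/def2-SVP in the gas phase, and every other level enters as a single point on those structures. How high is the barrier for exchanging these bonds within such a ring? What does each of the other levels give for it? One convention comes before any energy: unless something else is named, an energy here is an electronic energy at B3LYP-D3(BJ)/def2-SVP in the gas phase, and a barrier is counted from the minimum at the reactant end of the path. For the climb to the saddle point the computation yields a barrier in electronic energy above the minimum at the reactant end of the path at B3LYP-D3(BJ)/def2-SVP in the gas phase that comes to 71.3 kcal/mol. Between the two ends it finds a 6.7 kcal/mol reaction energy in electronic energy between the minima at the two ends of the path at B3LYP-D3(BJ)/def2-SVP in the gas phase. The next level carries the same name apart from the dispersion term, and it returns a barrier in electronic energy above the minimum at the reactant end of the path at B3LYP/def2-SVP//B3LYP-D3(BJ)/def2-SVP in the gas phase that comes to 71.7 kcal/mol. As for the shift, set against B3LYP-D3(BJ)/def2-SVP, B3LYP/def2-SVP//B3LYP-D3(BJ)/def2-SVP moves the barrier, counted from the minimum at the reactant end of the path, by 0.4 kcal/mol, which counts as about the same, both in electronic energy in the gas phase. For the fragmentation itself this level has a 3.4 kcal/mol reaction energy in electronic energy between the minima at the two ends of the path at B3LYP/def2-SVP//B3LYP-D3(BJ)/def2-SVP in the gas phase. The remaining level differs in both parts of its name, and the single points there lead to a barrier in electronic energy above the minimum at the reactant end of the path at ωB97M-V/def2-TZVP//B3LYP-D3(BJ)/def2-SVP in the gas phase that comes to 77.2 kcal/mol. The enol and the enamine are then reached with a 10.0 kcal/mol reaction energy in electronic energy between the minima at the two ends of the path at ωB97M-V/def2-TZVP//B3LYP-D3(BJ)/def2-SVP in the gas phase. As for the barrier's shift, set against B3LYP-D3(BJ)/def2-SVP, ωB97M-V/def2-TZVP//B3LYP-D3(BJ)/def2-SVP raises the barrier, counted from the minimum at the reactant end of the path, by 5.9 kcal/mol, both in electronic energy in the gas phase.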